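The bonds to be made and broken in `O=[N+]([O-])c1ccc(/[CH:8]=[CH:1]/[O:7][CH2:2][CH:5]=[CH2:9])cc1>>O=[N+]([O-])c1ccc([C@@H:8]([CH2:9][CH:5]=[CH2:2])[CH:1]=[O:7])cc1` are C8-C9, which forms, and O7-C2, which breaks. As drawn, from left to right, this step is a Claisen-type [3,3]-sigmatropic rearrangement of an allyl vinyl or allyl aryl ether, sulfide or amine. In the reactant as drawn, O7 carries two carbons: C1, joined by a double bond to C8, and C2, a methylene carbon bound to C5, which is joined by a double bond to the terminal C9. C8 also bears the benzene ring, with the nitro group at the opposite ring position. The remaining changes can be read from the two structures: C1-O7 rises to a double bond, C8-C1 drops to a single bond, C2-C5 rises to a double bond and C5-C9 drops to a single bond. In the product, C8 is bound to C9, C1, the ring and one hydrogen, C1 is an aldehyde carbon, and C2 is a terminal carbon.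

The saddle point of this step and the minima on both sides were optimised at B3LYP-D3(BJ)/def2-SVP in gas phase. At that saddle point the reacting atoms form a ring of six atoms, and these lie roughly as in the boat form of cyclohexane. Every other level in this discussion is a single point on those structures. Three questions are open. How high is the barrier at the level of the geometry? What do the single points give for that barrier? How far does each of those numbers stand from the first one?

The level is B3LYP-D3(BJ)/def2-SVP in the gas phase, the energies are given in electronic energy and a barrier is counted from the reactant at its lowest located minimum, unless something else is named. The step has a barrier that comes to 30.0 kcal/mol above the reactant at its lowest located minimum, in electronic energy at B3LYP-D3(BJ)/def2-SVP in the gas phase. The first single point gives a barrier that comes to 28.1 kcal/mol above the reactant at its lowest located minimum, in electronic energy at B3LYP-D3(BJ)/def2-TZVP//B3LYP-D3(BJ)/def2-SVP in the gas phase. The second comes out with a barrier that comes to 36.1 kcal/mol above the reactant at its lowest located minimum, in electronic energy at ωB97M-V/def2-TZVP//B3LYP-D3(BJ)/def2-SVP in the gas phase. For the third, the calculation arrives at a barrier that comes to 36.0 kcal/mol above the reactant at its lowest located minimum, in electronic energy at ωB97X-D/def2-TZVP//B3LYP-D3(BJ)/def2-SVP in the gas phase.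

Now the reaction energies, in the same order. The optimised structures yield a reaction energy that comes to -11.9 kcal/mol between the reactant and the product, each at its lowest located minimum, in electronic energy at B3LYP-D3(BJ)/def2-SVP in the gas phase. The first single point has a reaction energy that comes to -11.9 kcal/mol between the reactant and the product, each at its lowest located minimum, in electronic energy at B3LYP-D3(BJ)/def2-TZVP//B3LYP-D3(BJ)/def2-SVP in the gas phase. The second has a reaction energy that comes to -15.2 kcal/mol between the reactant and the product, each at its lowest located minimum, in electronic energy at ωB97M-V/def2-TZVP//B3LYP-D3(BJ)/def2-SVP in the gas phase. The third has a reaction energy that comes to -14.8 kcal/mol between the reactant and the product, each at its lowest located minimum, in electronic energy at ωB97X-D/def2-TZVP//B3LYP-D3(BJ)/def2-SVP in the gas phase.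

There remains the third question, which concerns the barrier alone, and the single points are taken in the same order again. For the first of them, in electronic energy in the gas phase, the change from B3LYP-D3(BJ)/def2-SVP to B3LYP-D3(BJ)/def2-TZVP//B3LYP-D3(BJ)/def2-SVP lowers the barrier, counted from the reactant at its lowest located minimum, by 1.9 kcal/mol. For the second, in electronic energy in the gas phase, the change from B3LYP-D3(BJ)/def2-SVP to ωB97M-V/def2-TZVP//B3LYP-D3(BJ)/def2-SVP raises the barrier, counted from the reactant at its lowest located minimum, by 6.1 kcal/mol. For the third, in electronic energy in the gas phase, the change from B3LYP-D3(BJ)/def2-SVP to ωB97X-D/def2-TZVP//B3LYP-D3(BJ)/def2-SVP raises the barrier, counted from the reactant at its lowest located minimum, by 6.0 kcal/mol.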